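`c1cc([C@@H:4]2[CH:1]=[CH:6][CH2:2][N:7]=[N:8]2)co1`

C4-N8, C2-N7, C4-C1, C1-C6, C6-C2 and N7-N8 are the bonds to ask about in `c1cc([C@@H:4]2[CH:1]=[CH:6][CH2:2][N:7]=[N:8]2)co1>>c1cc(/[CH:4]=[CH:1]\[CH:6]=[CH2:2])co1.[N:8]#[N:7]`: which of them have to be made, and which broken?

The step drawn here, read from left to right, is a retro-Diels-Alder loss of dinitrogen from a 3,6-dihydropyridazine to a diene.

What stands on each side? The left side holds one molecule, `C1=C[C@@H](c2ccoc2)N=NC1`, a six-membered ring of four carbons and two adjacent nitrogens. The right side holds two molecules: the open-chain diene `C=C/C=C\c1ccoc1` and dinitrogen, `N#N`.

Which bonds are lost? C4-N8 breaks and C2-N7 breaks. These are the two carbon-nitrogen bonds of the ring, so the ring opens at two places and N7 and N8 leave as one molecule.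

Which bonds are new on the product side? No two atoms apart in the reactant are joined in the products; what is new is the type of bond between atoms already joined. C4-C1 rises to a double bond, and C6-C2 rises to a double bond. C1-C6 drops to a single bond. N7-N8, a double bond in the ring, rises to a triple bond.

What sits at the carbons that lose nitrogen? C4 carries one hydrogen and a furan ring, attached through a ring carbon that has no bond to the ring oxygen; it is the stereocentre of the reactant. C2 carries two hydrogens and becomes the methylene end of the diene. Across the double bond C4-C1, the furan ring and C6 are drawn on the same side.

Both reaction energies are taken between the separate, relaxed molecules of the two sides, the reactant side's energy being taken off the product side's; a single level serves throughout, B3LYP-D3(BJ)/def2-SVP in the gas phase, for geometries and harmonic frequencies too; throughout this class one molecule becomes two.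

A correction of -3.9 kcal/mol leads from this step's reaction energy of -36.5 kcal/mol in electronic energy to -40.4 kcal/mol with zero-point energy.

Every vibration keeps some energy even at absolute zero, its zero-point energy; two molecules made from one have fewer vibrations together than the one had.

Over all 8,144 computed steps in which one molecule becomes two, whatever their class, none larger than 24 non-hydrogen atoms, -3.8 kcal/mol is the median correction, and from -5.0 kcal/mol to -2.4 kcal/mol lie four in five; for any such step of a class not counted here: take 3.8 kcal/mol off its electronic reaction energy; margin 1.4 kcal/mol.

In this one class 345 steps are counted: median correction -4.0 kcal/mol, four fifths of them between -4.3 kcal/mol and -3.7 kcal/mol; this step lies inside that range.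

The reaction energy with zero-point energy of a further step of this class is estimated by its electronic reaction energy less 4.0 kcal/mol, the margin being 0.3 kcal/mol, that range's farthest reach from its median; a margin here is on the correction alone, not on the reaction energy's own accuracy.

On this step the coarser rule gives -40.3 kcal/mol against -40.4 kcal/mol computed: 0.1 kcal/mol apart, inside the coarser rule's margin of 1.4 kcal/mol.

The class's rule yields -36.5 kcal/mol less 4.0 kcal/mol, that is -40.5 kcal/mol, and leaves 0.1 kcal/mol to the computed -40.4 kcal/mol: inside the class's margin of 0.3 kcal/mol; of the two rules neither lands nearer.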